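`CC[C:9]#[N+:8][CH2-:3].N#CC[N:5]=[CH2:4]>>CC[C:9]1=[N:8][CH2:3][N:5](CC#N)[CH2:4]1`

`[CH:9]#[N+:8][CH2-:3].N#CC[N:5]=[CH2:4]>>N#CC[N:5]1[CH2:3][N:8]=[CH:9][CH2:4]1`

The two reactions shown share their class: either one, taken from left to right as drawn, is a 1,3-dipolar cycloaddition of a nitrile ylide to an imine.

The single change between the two reactions is the group on C9: an ethyl group in the ethyl member, a hydrogen atom in the hydrogen member. On the left-hand side of each reaction stand two molecules. One is the nitrile ylide, a chain of C3, N8 and C9, with a formal negative charge on the methylene carbon C3, a formal positive charge on N8 and a triple bond between N8 and C9. The other is the imine, whose methylene carbon C4 is double-bonded to N5, and N5 carries a cyanomethyl group. On the right-hand side of each reaction stands one molecule, a five-membered ring of C9, N8, C3, N5 and C4, free of formal charges. Two new bonds appear in it, C9-C4 and C3-N5. C4-N5 drops to a single bond, and the triple bond between N8 and C9 stands as a double bond in the ring. No pair of atoms bonded on the left-hand side is unbonded on the right-hand side. On both sides the changed group sits directly on C9, itself an atom whose bonds change; on the right-hand side that atom is the ring carbon between N8 and C4.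

A reaction energy is, for both members, the difference between the separate, relaxed molecules of the two sides, left-hand side subtracted from right-hand side; the reaction energies compared are electronic ones, from the single level B3LYP-D3(BJ)/def2-SVP; lower means more negative or less positive, and a lower member is named only where the two differ by more than 1.0 kcal/mol; the four numbers rest on the structures optimised in the gas phase. In the gas phase the ethyl member shows a reaction energy of -66.5 kcal/mol, the hydrogen member one of -64.2 kcal/mol: the ethyl member is lower in reaction energy by 2.3 kcal/mol. The reaction energies in a conductor-like polarizable continuum model of acetonitrile are -65.9 kcal/mol (the ethyl member) and -63.5 kcal/mol (the hydrogen member): a difference of 2.4 kcal/mol, and the ethyl member lies lower. The hydrogen member's reaction energy less the ethyl member's equals the energy of an exchange on paper, in which the hydrogen member's reaction runs forwards and the ethyl member's backwards. Between the gas phase and the conductor-like model of acetonitrile the shifts in reaction energy are +0.6 kcal/mol for the ethyl member, +0.7 kcal/mol for the hydrogen member: the difference goes from +2.3 kcal/mol to +2.4 kcal/mol, a change of 0.1 kcal/mol. The count for this class covers 41 pairs built from 41 reactions: the median shift of a reaction energy is 1.6 kcal/mol in size, the median change of a difference 0.4 kcal/mol; eight in ten differences change by 0.8 kcal/mol or less; a lower member can be named in the gas phase in 35 pairs: in the conductor-like model of acetonitrile the same member is lower in 35, the other in none, and the call is too close in none; that count includes this pair. If the pair is a new one of this class, estimate the difference in the conductor-like model of acetonitrile by the one in the gas phase; eight times out of ten the two lie within 0.8 kcal/mol; in 35 of the 35 ranked pairs the lower member stays the same; for a single reaction energy the median shift is 1.6 kcal/mol, two times the difference's 0.4 kcal/mol or more; whether the continuum model is right in itself, these counts do not say. Carried over unchanged, this pair's difference would be off by 0.1 kcal/mol, within the 0.8 kcal/mol allowed; the ranking is the same both times: the ethyl member lies lower in the gas phase and in the conductor-like model of acetonitrile.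

How often such an estimate holds was counted on some computed cases of the class; for further cases it may hold less often.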